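In `[CH:1]#[N+:7][O-:8]`, the carbon C1 carries one hydrogen and is triply bonded to N7, which bears the positive formal charge, while the terminal O8 bears the negative one. In `CS[C:9]1=[CH:5]C(=O)C=CC1=O`, a six-membered ring holds two carbonyl groups and two carbon-carbon double bonds. C9 carries a methylthio group, C5 carries a hydrogen, and a ring double bond joins these two atoms, each of which stands next to a carbonyl carbon. The structure drawn on the right is `CS[C@:9]12C(=O)C=CC(=O)[C@H:5]1[CH:1]=[N:7][O:8]2`, in which a new five-membered ring shares the C5-C9 edge with the six-membered ring. The step drawn here, read from left to right, is a 1,3-dipolar cycloaddition of a nitrile oxide to an alkene.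

Two bonds form, C1-C5 and O8-C9. C5-C9 drops to a single bond and C1-N7 drops to a double bond. At the transition state, the reacting atoms form a ring of five atoms. How high does this saddle point stand above the two starting molecules? And when that height is quoted in another kind of energy, which number belongs to which kind, and in which direction does each term move it?

Unless the sentence names something else, read every energy as electronic energy at ωB97M-V/def2-TZVP on geometries from B3LYP-D3(BJ)/def2-SVP in the gas phase and every barrier as measured from the separated molecules. On this convention, the calculation assigns the step an 8.8 kcal/mol barrier at ωB97M-V/def2-TZVP//B3LYP-D3(BJ)/def2-SVP in the gas phase, in electronic energy, above the separated molecules.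

Zero-point energy is the first term to bring in. With it, the step shows a 10.0 kcal/mol barrier at ωB97M-V/def2-TZVP//B3LYP-D3(BJ)/def2-SVP in the gas phase, in electronic energy with zero-point energy, above the separated molecules. Enthalpy is the next kind of energy, and here the step has a 9.1 kcal/mol barrier at ωB97M-V/def2-TZVP//B3LYP-D3(BJ)/def2-SVP in the gas phase, in enthalpy, above the separated molecules. At B3LYP-D3(BJ)/def2-SVP in the gas phase, enthalpy in place of electronic energy moves the barrier, counted from the separated molecules, by 0.3 kcal/mol: the two values count as about the same.

The free energy of activation is the Gibbs free energy of the transition state minus that of the reactants, each taken in a stated standard state. The harmonic treatment at a pressure of one atmosphere yields a 21.8 kcal/mol barrier at ωB97M-V/def2-TZVP//B3LYP-D3(BJ)/def2-SVP in the gas phase, in free energy (harmonic, 1 atm), above the separated molecules. At B3LYP-D3(BJ)/def2-SVP in the gas phase, free energy (harmonic, 1 atm) in place of electronic energy raises the barrier, counted from the separated molecules, by 13.0 kcal/mol.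

How much depends on the treatment of the low modes? Treated after Grimme, they give a 21.7 kcal/mol barrier at ωB97M-V/def2-TZVP//B3LYP-D3(BJ)/def2-SVP in the gas phase, in free energy (low modes after Grimme, 1 atm), above the separated molecules.

The standard state is the remaining choice. With the low modes after Grimme, the step carries a 19.8 kcal/mol barrier at ωB97M-V/def2-TZVP//B3LYP-D3(BJ)/def2-SVP in the gas phase, in free energy (low modes after Grimme, 1 M), above the separated molecules. The harmonic counterpart is a 19.9 kcal/mol barrier at ωB97M-V/def2-TZVP//B3LYP-D3(BJ)/def2-SVP in the gas phase, in free energy (harmonic, 1 M), above the separated molecules.

Where does the step lead?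

The reaction has a -35.0 kcal/mol reaction energy at ωB97M-V/def2-TZVP//B3LYP-D3(BJ)/def2-SVP in the gas phase, in electronic energy, between the minima at the two ends of the path.

The path shows a -25.2 kcal/mol reaction energy at B3LYP-D3(BJ)/def2-SVP in the gas phase, in electronic energy, between the minima at the two ends of the path.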